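How far along its path does the saddle point of this step lie, and where does that stand among steps of its kind: `CCS[C@H]1C[C@@:5]2(C)[N:1]=[CH:4][C@@H:6]1[N:2]=[N:8]2>>CCS[C@H]1C[C:5](C)=[N:1][CH:4]=[CH:6]1.[N:2]#[N:8]`?

Begin with the bonds that have to be made and broken. C5-N8 and N2-C6 break, and no pair of atoms that stands apart in the reactant ends up joined by a new bond. Each of the two breaking bonds joins a bridgehead to a nitrogen of the same bridge, one at each end of that bridge.

Now read the reactant, `CCS[C@H]1C[C@@:5]2(C)[N:1]=[CH:4][C@@H:6]1[N:2]=[N:8]2`. It is a bicycle with two bridgehead atoms and three bridges, and each bridge holds two atoms. The bridgeheads are C5 and C6. One bridge is the pair N2 and N8, joined by a double bond. A second is the pair N1 and C4, also joined by a double bond. The third is a methylene group, attached to C5, and a ring carbon carrying an ethylsulfanyl group, attached to C6.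

As drawn, from left to right, this step is a retro-Diels-Alder loss of dinitrogen from the bicyclic adduct of an azine and an alkene.

Take the reacting atoms in turn. C5 is bonded to N1, N8, a methyl group and the methylene group, and it carries no hydrogen. C6 is bonded to N2, C4, the ethylsulfanyl carbon and one hydrogen. C4 carries one hydrogen. N1, N2 and N8 carry no substituent. The sulfur is bonded to the ring carbon next to C6 and to the ethyl group.

Once C5-N8 and N2-C6 are broken, the pair N2 and N8 departs as dinitrogen, `[N:2]#[N:8]`, and N8-N2 rises to a triple bond. In the remaining skeleton, C5-N1 rises to a double bond, C4-N1 drops to a single bond, and C6-C4 rises to a double bond. What stays behind is `CCS[C@@H]1[CH:6]=[CH:4][N:1]=[C:5](C)C1`, a single ring of six atoms. In that ring C5, N1, C4 and C6 stand in a row, with two double bonds separated by the single bond C4-N1. The methyl group stays on C5, and the methylene group stays beside it. The ethylsulfanyl carbon stays a stereocentre in the product, next to C6.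

A bond's progress is the share made of its change in Wiberg bond order from end to end of the path; the energies, electronic, in the gas phase, at B3LYP-D3(BJ)/def2-SVP, count from the minimum at the reactant end of the path. The barrier comes to 5.8 kcal/mol, the reaction energy to -37.5 kcal/mol. At the saddle point C5-N8 measures 1.78 Å (bond order 0.59) and N2-C6 measures 1.84 Å (bond order 0.57). The 376 steps of its class, computed alike, have a median of 39% for how far the two breaking bonds have come at the saddle point, and eight of ten lie between 36% and 42%; here it is 36% on the mean: this step lies at the lower edge of that span, within a point of its end. Up to a reaction energy of -35.3 kcal/mol, their median, these steps make up the more downhill half, with saddle points at a median of 38%; the other half at 39%: within a point of each other: in this class the two halves do not part; this step is of the more downhill half. Beside two other classes computed alike, from the most downhill on, each with its median reaction energy and the median of how far the bonds have come at its saddle points: this step's class, 376 steps: -35.3 kcal/mol, 39%; a 1,3-dipolar cycloaddition of a diazo compound to an imine, 66 steps: -14.9 kcal/mol, 37%; a Chugaev elimination, 110 steps: +5.0 kcal/mol, 46%. A next step of this step's class has 3 points to allow for around the class's median: eight of ten or more of its steps keep within that.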